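The bonds to be made and broken stand in `O=[S:3]1(=O)[CH2:7][CH:9]=[CH:6][C:2](c2ccc(Cl)cc2)=[CH:4][CH2:8]1>>O=[S:3]=O.Clc1ccc(/[C:2](=[CH:6]/[CH:9]=[CH2:7])[CH:4]=[CH2:8])cc1`: C7-S3 and C8-S3 break, and no two atoms that stand apart in the reactant become bonded.

As drawn, from left to right, this step is a cheletropic loss of sulfur dioxide from a 2,7-dihydrothiepine 1,1-dioxide to a hexa-1,3,5-triene whose middle double bond is cis along the chain.

What is the starting molecule? It is `O=[S:3]1(=O)[CH2:7][CH:9]=[CH:6][C:2](c2ccc(Cl)cc2)=[CH:4][CH2:8]1`, a seven-membered ring closed through the sulfur atom S3. S3 carries two oxygens, each drawn with a double bond, and two ring carbons, C7 and C8. Each of these two carbons is a methylene group, with two hydrogens and one further ring neighbour: C9 for C7, C4 for C8.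

What lies between the two methylene groups? The carbon chain C9, C6, C2, C4 runs from one to the other. C9, C6 and C4 carry one hydrogen each, and C2 carries a para-chlorophenyl group. C2 stands two bonds from C8 and three bonds from C7.

Which bonds of the carbon chain change? C7-C9, C6-C2 and C4-C8 each rise to a double bond, while C9-C6 and C2-C4 each drop to a single bond.

What comes out of the step? One product is `O=[S:3]=O`, which is S3 with its two oxygens and no carbon. The other is the open chain `[CH2:7]=[CH:9]/[CH:6]=[C:2](\[CH:4]=[CH2:8])c1ccc(Cl)cc1`, with three new double bonds, and C7 and C8 now stand as its two methylene ends, each bonded to one carbon.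

B3LYP-D3(BJ)/def2-SVP for energies, geometries and harmonic frequencies alike, an ideal gas at 298.15 K and 1 atm; in this class one molecule passes through the saddle point, and barriers count from the reactant at its lowest located minimum. A Gibbs free energy of activation adds to the electronic barrier the changes in zero-point energy, thermal enthalpy and, times minus the temperature, entropy. In electronic energy the barrier is 23.3 kcal/mol, in free energy 19.1 kcal/mol: this step's correction comes to -4.2 kcal/mol. The entropy term alone comes to -2.0 kcal/mol: a single molecule keeps its translation and nearly all its rotation on the way to the saddle point. In the 109 steps counted for this class the median correction is -4.0 kcal/mol, four in five from -4.7 kcal/mol to -3.1 kcal/mol; this step's correction lies inside that range. Taking 4.0 kcal/mol off the electronic barrier of each of these steps gave the one in free energy to within 0.9 kcal/mol in at least four cases in five: the margin to keep. 23.3 kcal/mol less 4.0 kcal/mol leaves 19.3 kcal/mol; computed: 19.1 kcal/mol; the gap, 0.2 kcal/mol, lies inside the margin. With the geometries unchanged, a better level, ωB97M-V/def2-TZVP, gives this step an electronic barrier of 40.1 kcal/mol.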